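`c1(cc(=O)c2c(OC)cc([c:3]([C@@H:4]3[N:1]([CH2:5][CH2:8][CH2:7][CH2:2]3)[CH3:6])c2o1)O)-c1ccccc1`

Every bond stays where it is on both sides of this step: the methyl group C6 remains on N1, and the aromatic carbon C3 remains on C4. Here is the molecule. `c1(cc(=O)c2c(OC)cc([c:3]([C@@H:4]3[N:1]([CH2:5][CH2:8][CH2:7][CH2:2]3)[CH3:6])c2o1)O)-c1ccccc1` What moves? The ring C4-C2-C7-C8-C5-N1 moves, a saturated ring holding one nitrogen, while C4 carries a fused ring system with a phenyl group, a methoxy group and a hydroxyl group beside C3. The motion is a piperidine ring moving out of its chair. Which chair do you start from? The chair is the one in which C3 on C4 is equatorial and C6 on N1 is axial. Whether this chair is the lower of the two was not computed. The source of both energies and geometries is a neural network potential, OrbMol v2.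

The forecaster began from the plain parent ring, whose climb from chair to twist-boat set the baseline, and then let the substituents shift it. The axial methyl C6 on N1 seemed to sit against hydrogens on the same face, which raised the start, and the twist-boat looked able to swing it aside and trim the cost of the end. The forecaster also saw the hydroxyl beside C3 reaching for N1 in a strong hydrogen bond, a contact that favoured the start and held the C3-C4 torsion. The ring could pivot about C4 and keep most of that contact, yet the partial loss offset some of the relief. At the crest, the large aryl group on C4 was pictured swinging toward an isoclinal position and pressing on C6 while torsions around C4 and N1 eclipsed, and the easy flattening of nitrogen softened that cost only a little. The forecast therefore settled on a barrier a little below the parent's and a twist-boat moderately uphill of the start.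

What did the calculation find? A chair lies at the start and a twist-boat at the end. The potential stands in for ωB97M-V with def2-TZVPD. How does the ring travel between those shapes? At the saddle point the ring's puckering amplitude comes to 0.57 Å; it is 0.56 Å in the chair and 0.77 Å in the twist-boat. The angle sum at N1 moves from about 335° through 337° at the transition state to about 340°. And what does the climb cost you? Values are gas-phase electronic energy, counted from the starting minimum. The ring meets a 10.6 kcal/mol barrier. One initial conformer lies behind the barrier. The guess for the barrier, 9.5 kcal/mol, came out 1.1 kcal/mol too low. The step ends 6.5 kcal/mol above its start. From the twist-boat you pay 4.1 kcal/mol for the reverse step. The guess of 4.5 kcal/mol for end minus start turned out 2.0 kcal/mol too low. This is the first leg of a ring inversion; the way on to the other chair was not computed.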